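The reactant end of the path holds two partners, each with every bond as drawn, and the reaction runs `[BH3-:5][NH3+:1].CC(C)(C)/[CH:8]=[N:3]/C>>[BH2:5][NH2:1].CC(C)(C)[CH2:8][NH:3]C`. The step drawn here, read from left to right, is a transfer of two hydrogens from an amine borane to an imine.

On the left stands a molecule in which boron B5 and nitrogen N1 are joined by a single bond, with a formal negative charge on B5 and a formal positive charge on N1. B5 carries three hydrogens, H5 among them; N1 carries three hydrogens, H1 among them. The second partner has a double bond between C8 and N3. C8 bears a tert-butyl group and one hydrogen, and N3 bears a methyl group. Reading the two sides of the arrow against each other identifies the atoms that move: H1 is bonded to N1 on the left and to N3 on the right, and H5 is bonded to B5 on the left and to C8 on the right. H1-N3 and H5-C8 form, and H1-N1 and B5-H5 break. Bond orders are Wiberg bond orders in the IAO basis. C8-N3 drops to a single bond, and on the right the formal charges are gone: N3 is an amine nitrogen carrying C8, the former H1 and a methyl group, while B5 and N1 each keep two hydrogens.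

Three questions stand open. Where on the path does the transition state lie? How high does it stand? Do the four bonds change together or one after the other?

What follows is electronic energy at B3LYP-D3(BJ)/def2-SVP in the gas phase wherever nothing else is named, with each barrier counted from the complex of the two partners. The atoms to watch along the path are H1, with its distances to N1 and N3, and H5, with its distances to B5 and C8. In the calculation, at 24% of the stretch of the path in which the bonds change the electronic energy at B3LYP-D3(BJ)/def2-SVP in the gas phase is 14.9 kcal/mol above the complex of the two partners, with H1-N3 at 1.56 Å (bond order 0.20), H5-C8 at 1.80 Å (0.12), H1-N1 at 1.08 Å (0.70), B5-H5 at 1.24 Å (0.83).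

The next place to look is the top of the climb. The transition state comes at 39% of the stretch of the path in which the bonds change, and judged by how far the bond changes have come, the transition state is early. That saddle point stands at a barrier in electronic energy above the complex of the two partners at B3LYP-D3(BJ)/def2-SVP in the gas phase that comes to 18.6 kcal/mol, and beside it comes a barrier in electronic energy above the complex of the two partners at ωB97M-V/def2-TZVP//B3LYP-D3(BJ)/def2-SVP in the gas phase that comes to 22.4 kcal/mol.

Next comes the sequence of the four bonds. H1-N1 and H1-N3 are about equally far along at the transition state, and H1-N1 and B5-H5 are about equally far along at the transition state. B5-H5 and H5-C8 are about equally far along at the transition state. For the hydrogen passing from N1 to N3, H1-N1 is half changed at 43% of the stretch of the path in which the bonds change, and H1-N3 is half changed at 43% of that stretch. For the hydrogen passing from B5 to C8, B5-H5 is half changed at 48% of that stretch, and H5-C8 is half changed at 49% of that stretch. Over the whole course, the path has a single stage.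

Past the transition state, the same four distances remain the things to read. The calculation then finds that at 95% of the stretch of the path in which the bonds change the electronic energy at B3LYP-D3(BJ)/def2-SVP in the gas phase is 10.9 kcal/mol below the complex of the two partners, with H1-N3 at 1.02 Å (bond order 0.88), H5-C8 at 1.12 Å (0.86), H1-N1 at 2.03 Å (0.04), B5-H5 at 1.88 Å (0.08). At 95% of that stretch the path is not yet at its end: the energy there lies 6.8 kcal/mol above the minimum at the product end of the path. The calculation gives a reaction energy in electronic energy between the minima at the two ends of the path at B3LYP-D3(BJ)/def2-SVP in the gas phase that comes to -17.7 kcal/mol.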